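Where between reactants and product does the transition state of this step lie? The step as drawn is `COC(=O)[C:9](C)=[N+:2]=[N-:7].C[CH:5]=[S:8]>>COC(=O)[C@:9]1(C)[N:2]=[N:7][C@@H:5](C)[S:8]1`. As drawn, from left to right, this step is a 1,3-dipolar cycloaddition of a diazo compound to a thiocarbonyl group. Partner A is `COC(=O)[C:9](C)=[N+:2]=[N-:7]`, which bears N2, N7 and C9, and partner B is `C[CH:5]=[S:8]`, which bears C5 and S8.

The structures set out the task. In partner A, C9 carries a methyl group and the ester group and is doubly bonded to N2, which bears the positive formal charge; N2 is doubly bonded in turn to the terminal nitrogen N7, which bears the negative one. In partner B, C5 carries a methyl group and a hydrogen and is doubly bonded to S8. Two bonds form, C9-S8 and N7-C5, and they close a ring of five atoms: C9, N2, N7, C5 and S8. C9-N2 drops to a single bond. S8-C5 drops to a single bond. As drawn, N2 and N7 stay doubly bonded in the product.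

Several questions are open. Does the path have one stage or two? How far has each new bond come at the transition state? Which partner gives up electrons? How high is the barrier, and where does the step end?

By bond order is meant the Wiberg bond order in the IAO basis, by charge the IAO charge, at B3LYP-D3(BJ)/def2-SVP. In the calculation, the path has a single stage, and its saddle point has a single imaginary frequency of 339i cm-1. The optimised transition state has lengths of 2.49 Å for C9-S8 and 2.13 Å for N7-C5 at the transition state. The closed ring has C9-S8 at 1.86 Å at the product end of the path and N7-C5 at 1.47 Å. Turning to bond orders at the saddle point, the bond order of C9-S8 at the transition state, 0.30, is smaller than that of N7-C5, 0.37. C9-S8 has covered 33% of the way to its product bond order at the transition state, and N7-C5 has covered 37% of the way to its product bond order. At the transition state, N7-C5 and C9-S8 are about equally far along, and the calculation assigns a synchronicity of 0.94 at the transition state. Among the bonds already present, the transition state has C9-N2 with a bond order of 1.28 at the transition state, S8-C5 with a bond order of 1.52 and N2-N7 with a bond order of 2.25. This brings the reasoning back to the opening question: the two forming bonds have made 35% of their change in bond order on average, and the transition state is early.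

What of the electrons? Partner A has given up 0.15 e of charge at the transition state, and partner B has taken up 0.15 e of charge at the transition state. For the frontier orbitals of the separate molecules, the gap from the HOMO of partner A to the LUMO of partner B at B3LYP-D3(BJ)/def2-SVP, 4.3 eV, and the gap from the HOMO of partner B to the LUMO of partner A at B3LYP-D3(BJ)/def2-SVP, 4.2 eV, are about the same.

That leaves the energy of the step. For what comes now, unless something else is named, an energy here is an enthalpy at ωB97M-V/def2-TZVP on geometries from B3LYP-D3(BJ)/def2-SVP in the gas phase and a barrier is counted from the complex of the two partners. The climb comes out as a barrier of 9.1 kcal/mol at ωB97M-V/def2-TZVP//B3LYP-D3(BJ)/def2-SVP in the gas phase, in enthalpy, above the complex of the two partners. The step ends with a -26.9 kcal/mol reaction energy at ωB97M-V/def2-TZVP//B3LYP-D3(BJ)/def2-SVP in the gas phase, in enthalpy, between the minima at the two ends of the path.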